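How far along its path does the saddle point of this step lie, and where does that place it among the steps of its class? The answer starts at the reactant end of the path, before any bond has started to change, with the two molecules on the left of this reaction: `C[C:6]#[N+:5][O-:1].CO[C:7]1=[CH:4]CCCC1=O>>CO[C@@:7]12C(=O)CCC[C@@H:4]1[O:1][N:5]=[C:6]2C`. As drawn, from left to right, this step is a 1,3-dipolar cycloaddition of a nitrile oxide to an alkene.

The nitrile oxide is `C[C:6]#[N+:5][O-:1]`. Its three reacting atoms run in the order C6, N5, O1. C6 is triply bonded to N5, and N5 is singly bonded to O1. N5 carries the formal positive charge and O1 the formal negative charge. C6 bears a methyl group as its one substituent.

The alkene is `CO[C:7]1=[CH:4]CCCC1=O`. Its double bond joins C7 to C4, and both atoms belong to a six-membered carbocycle. The two ends of this double bond carry different groups. C7 bears a methoxy group, and its other ring neighbour is the ketone carbon, so the ketone stands directly next to C7. C4 bears one hydrogen, and its other ring neighbour is a methylene carbon. From there a chain of three methylene groups runs round the ring to the ketone carbon.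

The right-hand side of the reaction is `CO[C@@:7]12C(=O)CCC[C@@H:4]1[O:1][N:5]=[C:6]2C`. Two bonds form on the way there. C6-C7 is a new bond, joining the carbon end of the nitrile oxide to the alkene carbon that bears the methoxy group. O1-C4 is the other new bond, joining the oxygen end of the nitrile oxide to the alkene carbon that bears the hydrogen. C7-C4 drops to a single bond and becomes the bond shared by the two rings of the product. C6-N5 drops to a double bond. The formal charges on N5 and O1 are gone in the product.

In the product C7 carries the methoxy oxygen, the ketone carbon, C4 and C6, and it has no hydrogen. C4 carries O1, C7, a methylene carbon and its hydrogen. C6 keeps its methyl group, and O1 stays bonded to N5.

Between the two ends of the path lies the saddle point, where the reacting atoms C6, N5, O1, C4 and C7 form a ring of five atoms.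

How far a bond has come means the share that it has made of its change in Wiberg bond order between the path's two ends; energies are electronic, at B3LYP-D3(BJ)/def2-SVP, in the gas phase, counted from the complex of the two partners. This step's barrier is 20.6 kcal/mol and its reaction energy -21.7 kcal/mol. At the saddle point C6-C7 measures 2.18 Å (bond order 0.30) and O1-C4 measures 2.15 Å (bond order 0.30). On the mean the two forming bonds have come 32% of their way at the saddle point; the 1,461 steps of its class computed alike show a median of 26%, eight of ten between 21% and 31%: this step lies at the upper edge of that span, within a point of its end. Cut in two at their median reaction energy, -34.6 kcal/mol, these steps part so: the more downhill half has its saddle points at a median of 24%, the other half at 29%: in this class the bonds have come less far at the saddle points of the more downhill steps; this step is of the less downhill half. Over 87 classes computed alike the classes' saddle points lie at a median of 27% in the most downhill third of the classes, by their median reaction energies (-107.9 kcal/mol to -31.5 kcal/mol), of 39% in the middle third and of 51% in the third at the uphill end (-9.5 kcal/mol to +39.7 kcal/mol); this step's class, at -34.6 kcal/mol, stands in the first third; for related steps textbooks know this direction, the more downhill the earlier the saddle point, as the Hammond postulate. A next step of this step's class has 5 points to allow for around the class's median: eight of ten or more of its steps keep within that; less far the more downhill that next step is. For steps of this kind the more reliable ωB97M-V/def2-TZVP puts the reaction energy about 10 kcal/mol lower than B3LYP-D3(BJ)/def2-SVP does, which would make it about -32 kcal/mol for this step. At ωB97M-V/def2-TZVP the median reaction energy for this step's class would be about -45 kcal/mol in place of -34.6 kcal/mol.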